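Begin with the ring of atoms in which the bonds change, and take the drawing in front of you: `C/[N+:5]([O-:6])=[CH:2]/C1CC1.COCC[C:7]#[CH:4]>>COCC[C:7]1=[CH:4][O:6][N:5](C)[C@@H:2]1C1CC1`. At the saddle point, the reacting atoms form a ring of five atoms: C2, N5, O6, C4 and C7. As drawn, from left to right, this step is a 1,3-dipolar cycloaddition of a nitrone to an alkyne.

What can you read off the structures? On the left, N5 carries the formal positive charge and a methyl group, O6 carries the formal negative charge, and C2 carries the cyclopropyl group. In the second molecule, C7 bears the methoxyethyl chain and C4 is the terminal carbon. Which bonds are new? Two bonds form: C2-C7 and O6-C4. C2-N5 drops to a single bond. C7-C4 is drawn triple on the left and double on the right.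

The saddle point and the minima on both sides were optimised at B3LYP-D3(BJ)/def2-SVP. Every other level here is a single point on those geometries. How high is the barrier at each level, and how far apart do the levels stand?

Unless something else is named, barriers are counted from the separated molecules and given in electronic energy, in the gas phase, at B3LYP-D3(BJ)/def2-SVP. For the level of the geometries, the calculation has a barrier that comes to 11.3 kcal/mol in electronic energy above the separated molecules at B3LYP-D3(BJ)/def2-SVP in the gas phase. Now keep the basis set and take a second functional. That single point yields a barrier that comes to 13.3 kcal/mol in electronic energy above the separated molecules at ωB97X-D/def2-SVP//B3LYP-D3(BJ)/def2-SVP in the gas phase. And with the second functional on the second basis set? There you find a barrier that comes to 19.2 kcal/mol in electronic energy above the separated molecules at ωB97X-D/def2-TZVP//B3LYP-D3(BJ)/def2-SVP in the gas phase.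

Now look at the two ends of the reaction, with `COCCC1=CON(C)[C@@H]1C1CC1` on the right. Starting again from the level of the geometries, you get a reaction energy that comes to -48.3 kcal/mol in electronic energy between the separate, relaxed molecules of the two sides at B3LYP-D3(BJ)/def2-SVP in the gas phase. The first single point yields a reaction energy that comes to -54.2 kcal/mol in electronic energy between the separate, relaxed molecules of the two sides at ωB97X-D/def2-SVP//B3LYP-D3(BJ)/def2-SVP in the gas phase. The second single point yields a reaction energy that comes to -45.1 kcal/mol in electronic energy between the separate, relaxed molecules of the two sides at ωB97X-D/def2-TZVP//B3LYP-D3(BJ)/def2-SVP in the gas phase.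

Back to the saddle point, then. What separates each single point from the level of the geometries? Take them in the same order. With B3LYP-D3(BJ)/def2-SVP as the reference, ωB97X-D/def2-SVP//B3LYP-D3(BJ)/def2-SVP gives a barrier, counted from the separated molecules, that is 2.0 kcal/mol higher, in electronic energy in the gas phase. And the second one? With B3LYP-D3(BJ)/def2-SVP as the reference, ωB97X-D/def2-TZVP//B3LYP-D3(BJ)/def2-SVP gives a barrier, counted from the separated molecules, that is 7.9 kcal/mol higher, in electronic energy in the gas phase.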